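On seeing the two molecules, the forecaster thought of a closed loop of atoms in which several bonds trade places in one go. What the drawn structures show is plain enough. The whole change is `N[C:8](=[O:3])[CH3:5].C[CH2:9][C:11](C)(O)[OH:4]>>C[C:11](O)=[O:4].C[CH3:9].N[C:8]([OH:3])=[CH2:5]`. In the diol, C11-C9 breaks and the ethyl group leaves. That ethyl carbon picks up a hydrogen from the methyl group of the amide: C5-H5 breaks and C9-H5 forms. On the other side of the loop O4-H4 breaks and H4-O3 forms, which moves the hydroxyl hydrogen onto the amide oxygen. What is left of the diol is acetic acid, the ethyl group ends as ethane, and the amide ends as its enol.

The forecaster reasoned that such a step should be costly. It reasoned that an ordinary carbon-carbon single bond and a methyl carbon-hydrogen bond would both have to stretch before the new double bonds could pay anything back. The forecaster judged the amide methyl group to be only weakly acidic, so it expected the departing hydrogen to get scant help from charge stabilisation. Against that, the forecaster argued that the collapse of the diol carbon to an acid carbonyl would repay a good deal, and that the hydrogen passing from oxygen to oxygen should move easily. The forecaster concluded that the price would be steep yet not extreme. For the hydrogen travelling between the two carbons, the forecaster pictured an almost symmetric arrangement, and it expected the breaking contact to be a touch tighter than the forming one. The forecaster reasoned that bond making and bond breaking should be about equally advanced, so it guessed a central transition state.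

Now to the computed structure. To fix the names, partner A is `[CH3:5][C:8](N)=[O:3]`, which bears O3, C5, H5 and C8, and partner B is `C[CH2:9][C:11](C)(O)[OH:4]`, which bears H4, O4, C9 and C11. At the saddle point the reacting atoms form a ring of eight atoms, and the hydrogen between the carbons is the natural place to look. On the amide side the optimised geometry has a C5-H5 distance of 1.39 Å at the transition state. The forecast of 1.38 Å for C5-H5 came out 0.01 Å too short, which counts as a hit. On the ethyl side the same hydrogen sits at a C9-H5 distance of 1.46 Å. For this contact, the forecast of 1.40 Å for C9-H5 came out 0.06 Å too short, which counts as a hit. The carbon-carbon bond of the diol starts from a C11-C9 distance of 1.54 Å at the reactant end of the path and shows a C11-C9 distance of 2.44 Å at the transition state. The hydroxyl hydrogen is found with an O4-H4 distance of 1.04 Å and an H4-O3 distance of 1.50 Å. The vibration that carries the system over the top is a single imaginary frequency of 1485i cm-1. Within that motion, of the stretching of the several forming and breaking bonds in the imaginary mode, C5-H5 makes up 53%, and of the stretching of the several forming and breaking bonds in the imaginary mode, C9-H5 makes up 45%.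

How far has each bond come? A word on the bookkeeping: the bond orders are of Wiberg's kind, in the IAO basis and the charges are IAO charges. For the bond that lets the ethyl group go, C11-C9 has made 73% of its change in bond order at the transition state. For the hydrogen between the carbons, C5-H5 has made 49% of its change in bond order, and C9-H5 has made 43% of its change in bond order. On the oxygen side, O4-H4 has made 21% of its change in bond order, and H4-O3 has made 20% of its change in bond order. Over the whole set, the several forming and breaking bonds have made 41% of their change in bond order on average. As to where on the path the saddle point lies, the blind forecast that the transition state would be central holds: this is a central transition state. As for the course of events, the path has a single stage, and along the path O4-H4 lags behind C11-C9.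

That leaves the price. For everything below, the level is B3LYP-D3(BJ)/def2-SVP in the gas phase and the energies are given in electronic energy, unless something else is named; a barrier is counted from the separated molecules. The products lie at a 21.7 kcal/mol reaction energy in electronic energy between the separate, relaxed molecules of the two sides at B3LYP-D3(BJ)/def2-SVP in the gas phase. Splitting the climb into the bending of each molecule and the pull between them, the 25.9 kcal/mol of electronic energy to distort partner A, the 86.1 kcal/mol of electronic energy to distort partner B and the electronic interaction energy of -53.6 kcal/mol between them add up to the barrier of 58.4 kcal/mol in electronic energy above the separated molecules at B3LYP-D3(BJ)/def2-SVP in the gas phase. On the height of that climb, the blind forecast of 58.0 kcal/mol for the barrier in electronic energy above the separated molecules at B3LYP-D3(BJ)/def2-SVP in the gas phase came out 0.4 kcal/mol too low, which counts as a hit. This step's barrier is better taken from ωB97M-V/def2-TZVP, which on the same geometries gives 73.2 kcal/mol.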